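Two bonds have to be made in `COC(=O)[N:4]=[N+:2]=[N-:8].c1ccc(C[C:5]#[CH:7])nc1>>COC(=O)[n:4]1[n:2][n:8][cH:7][c:5]1Cc1ccccn1`: N4-C5 forms and N8-C7 forms, and no bond has to break. Which atoms carry what? In `COC(=O)[N:4]=[N+:2]=[N-:8]`, N4 bears the ester group, N2 stands in the middle of the three nitrogens with a formal positive charge, and N8 is the end atom with a formal negative charge. In `[CH:7]#[C:5]Cc1ccccn1`, C7 is the terminal carbon with its hydrogen, and C5 bears the methylene group that leads to the pyridine ring. C5-C7 is drawn as a triple bond in the alkyne and stands as a ring bond in the product.

What does the new ring look like? The product `COC(=O)n1nncc1Cc1ccccn1` carries a five-membered ring of three nitrogens and two carbons, with the ester group on one nitrogen and the methylene group on the neighbouring carbon. As drawn, from left to right, this step is a 1,3-dipolar cycloaddition of an azide to an alkyne.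

Where do the structures come from? The saddle point and the minima on both sides were optimised at B3LYP-D3(BJ)/def2-SVP, and each other level here is a single point on those geometries. Two questions stay open: how high is the barrier at each level, and how far apart do the two sides of the reaction lie?

Take the barrier to begin with. Energies are given in electronic energy at B3LYP-D3(BJ)/def2-SVP in the gas phase and a barrier is counted from the separated molecules, unless something else is named. The geometry's own level gives a barrier that comes to 13.3 kcal/mol above the separated molecules, in electronic energy at B3LYP-D3(BJ)/def2-SVP in the gas phase.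

The single points come next, one level after another. The saddle point now has a barrier that comes to 14.1 kcal/mol above the separated molecules, in electronic energy at PBE0-D3(BJ)/def2-SVP//B3LYP-D3(BJ)/def2-SVP in the gas phase. The next single point gives a barrier that comes to 24.3 kcal/mol above the separated molecules, in electronic energy at M06-2X/def2-TZVP//B3LYP-D3(BJ)/def2-SVP in the gas phase. Then comes a barrier that comes to 21.1 kcal/mol above the separated molecules, in electronic energy at ωB97M-V/def2-TZVP//B3LYP-D3(BJ)/def2-SVP in the gas phase. The fourth single point brings a barrier that comes to 23.8 kcal/mol above the separated molecules, in electronic energy at ωB97X-D/def2-TZVP//B3LYP-D3(BJ)/def2-SVP in the gas phase. The fifth gives a barrier that comes to 21.2 kcal/mol above the separated molecules, in electronic energy at ωB97X-D/6-311+G(d,p)//B3LYP-D3(BJ)/def2-SVP in the gas phase.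

Now the two ends of the path. The step starts here from a reaction energy of -69.0 kcal/mol between the separate, relaxed molecules of the two sides, in electronic energy at B3LYP-D3(BJ)/def2-SVP in the gas phase. The single points follow in the same sequence, beginning with a reaction energy of -77.4 kcal/mol between the separate, relaxed molecules of the two sides, in electronic energy at PBE0-D3(BJ)/def2-SVP//B3LYP-D3(BJ)/def2-SVP in the gas phase. Next stands a reaction energy of -62.9 kcal/mol between the separate, relaxed molecules of the two sides, in electronic energy at M06-2X/def2-TZVP//B3LYP-D3(BJ)/def2-SVP in the gas phase. Then comes a reaction energy of -67.0 kcal/mol between the separate, relaxed molecules of the two sides, in electronic energy at ωB97M-V/def2-TZVP//B3LYP-D3(BJ)/def2-SVP in the gas phase. The fourth single point brings a reaction energy of -65.4 kcal/mol between the separate, relaxed molecules of the two sides, in electronic energy at ωB97X-D/def2-TZVP//B3LYP-D3(BJ)/def2-SVP in the gas phase. The fifth gives a reaction energy of -67.6 kcal/mol between the separate, relaxed molecules of the two sides, in electronic energy at ωB97X-D/6-311+G(d,p)//B3LYP-D3(BJ)/def2-SVP in the gas phase.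

How far does each barrier stand from the value at the geometry's own level? Going from B3LYP-D3(BJ)/def2-SVP to PBE0-D3(BJ)/def2-SVP//B3LYP-D3(BJ)/def2-SVP, in electronic energy in the gas phase, moves the barrier, counted from the separated molecules, by 0.8 kcal/mol: the two values count as about the same. For the next single point, going from B3LYP-D3(BJ)/def2-SVP to M06-2X/def2-TZVP//B3LYP-D3(BJ)/def2-SVP, in electronic energy in the gas phase, raises the barrier, counted from the separated molecules, by 11.0 kcal/mol. In the third case, going from B3LYP-D3(BJ)/def2-SVP to ωB97M-V/def2-TZVP//B3LYP-D3(BJ)/def2-SVP, in electronic energy in the gas phase, raises the barrier, counted from the separated molecules, by 7.8 kcal/mol. In the fourth, going from B3LYP-D3(BJ)/def2-SVP to ωB97X-D/def2-TZVP//B3LYP-D3(BJ)/def2-SVP, in electronic energy in the gas phase, raises the barrier, counted from the separated molecules, by 10.5 kcal/mol. Finally, going from B3LYP-D3(BJ)/def2-SVP to ωB97X-D/6-311+G(d,p)//B3LYP-D3(BJ)/def2-SVP, in electronic energy in the gas phase, raises the barrier, counted from the separated molecules, by 7.9 kcal/mol.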